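Take `C[C:7]#[N+:1][N-:5]/[CH:2]=[N:4]/C(F)F>>C[c:7]1[n:1][n:5][cH:2][n:4]1C(F)F` and read the ends of the open chain: C7 carries a methyl group, N4 a difluoromethyl group, and C2, next to N4, one hydrogen. The step drawn here, read from left to right, is a ring closure of an N-imidoyl nitrile imine to a 4H-1,2,4-triazole. What does the reactant hold? A chain of five atoms, C7, N1, N5, C2 and N4, with a triple bond C7-N1, a formal plus charge on N1, a formal minus charge on N5 and a double bond C2-N4. Which bond is new? C7-N4 forms and joins the two ends of the chain. What happens to the others? C7-N1 becomes a double bond, C2-N4 drops to a single bond, and N5-C2 rises to a double bond. You are left with a five-membered ring free of formal charges, and N4 now bears three single bonds: to C2, to C7 and to its difluoromethyl group.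

Both barriers count from the reactant at its lowest located minimum, at B3LYP-D3(BJ)/def2-SVP in the gas phase, with geometries and harmonic frequencies of that level; in this class one molecule passes through the saddle point. A barrier with zero-point energy is the electronic barrier plus the change in the energy that vibrations retain at absolute zero. -0.7 kcal/mol: that is the correction of this step, whose barrier is 6.6 kcal/mol in electronic energy and 5.9 kcal/mol with zero-point energy. 33 of this class's steps give a median correction of -0.5 kcal/mol; their middle four fifths span -0.7 kcal/mol to -0.4 kcal/mol; the step told here lies at the lower end of that range. An estimate for a further step of the class: its electronic barrier with 0.5 kcal/mol taken off, give or take 0.2 kcal/mol; at least four counted steps in five bear that out. 6.6 kcal/mol less 0.5 kcal/mol leaves 6.1 kcal/mol; computed: 5.9 kcal/mol; the gap, 0.2 kcal/mol, lies inside the margin.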